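How large is the barrier? Before you answer, turn to the drawing and read it with care: `c1ccc(cc1NC(NCC[CH2:4][N:2]1[CH2:7][C@H:6]([CH2:8]Cc2ccccc2)[CH2:3][CH2:5][CH2:1]1)=O)C#N`

The motion is a piperidine ring leaving its chair.

Follow the labels around the ring: C1-C5-C3-C6-C7-N2, and N2 closes back onto C1. C1, C5, C3 and C7 carry hydrogens alone. C6 is a stereocentre and holds C8, which leads through a further methylene to a phenyl ring. N2 holds C4, the end of a carbon chain running out to a urea, and the far nitrogen of that urea bears a benzene ring with a nitrile group.

The neural network potential OrbMol v2 provided energies and geometries.

The drawing leaves the space around the ring open to you. Where do those groups point? In the chair, C8 on C6 is equatorial and C4 on N2 is axial. What should you take from that arrangement? A chair with an axial group need not be the lower of the ring's two chairs.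

Which shapes does the ring pass through? From the chair the ring goes over to a twist-boat. How deep is the fold at each point? In the chair the total pucker of the ring is 0.55 Å, at the saddle point 0.56 Å, in the twist-boat 0.75 Å. And what does the ring nitrogen do during all this? The total of the bond angles around N2 is about 335° in the chair, 335° at the saddle and about 340° in the twist-boat.

Now return to your first question.

Gas-phase electronic energy is meant, counted from the starting form, unless said otherwise.

The saddle point costs the ring a 10.8 kcal/mol barrier in electronic energy, and you may also quote a barrier of 10.9 kcal/mol in free energy at 298 K, Grimme's treatment of low modes.

The barrier belongs to one starting conformer.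

Where does the step end? The second minimum sits 6.8 kcal/mol above the first in electronic energy. The twist-boat sits behind 4.0 kcal/mol in electronic energy for the reverse step.

The potential was trained to match ωB97M-V/def2-TZVPD.

What does the free energy say about the end of the step? The free energy of the step at 298 K comes to 6.8 kcal/mol. One last look at the path, and you have its limit.

The step ends short of the other chair, which was not calculated.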